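Question: when `N#CC[N:7]=[N+:5]=[N-:4]` meets `[CH:9]#[C:8]B(OC)OC` to give `COB(OC)c1cn(CC#N)nn1`, how high is the barrier, how long are the two new bonds at the saddle point, and where on the path does that saddle point lie?

The forecaster thought at once of a cycloaddition in one event, in which both new bonds would appear in a single transition state. It reasoned that both molecules should have to distort before any bonding could set in, and that no metal would be there to organise the encounter. The forecaster argued that the boron group on C8 should make the triple bond a better acceptor, and it thought that this would bring the barrier down. The cyanomethyl group on N7 was thought to work the other way, so the forecaster expected the barrier to end up only slightly beneath the value of a plain thermal case. On the geometry, the forecaster mistook N4 for the nucleophilic end of its molecule, which in an azide is the substituted nitrogen N7, and mistook C8 for the electrophilic end of the triple bond, which with a π-accepting boron group is the far carbon C9. It reasoned that N4-C8 should therefore be the shorter of the two contacts, and that N7-C9 should be the longer one. The forecaster judged that both contacts would still be stretched against the final ring bonds while the nitrogen chain would already be bent, so it guessed a central transition state.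

Now the structures as drawn. In the naming used from here on, partner A is `N#CC[N:7]=[N+:5]=[N-:4]`, which bears N4, N5 and N7, and partner B is `[CH:9]#[C:8]B(OC)OC`, which bears C8 and C9. N7 carries the cyanomethyl group and N4 is the free end of the chain of three nitrogens; C8 carries the boron group with its two methoxy groups and C9 carries a hydrogen. N7-C9 forms and N4-C8 forms, so a ring closes through N5. At the saddle point the reacting atoms make up a ring of five atoms, and the path has a single stage.

The lengths come next. The optimised saddle point has N7-C9 measuring 2.08 Å at the transition state, and on this bond the forecast of 2.30 Å for N7-C9 was 0.22 Å too long. The other contact appears as N4-C8 measuring 2.30 Å. The forecast of 2.10 Å for N4-C8 was 0.20 Å too short. For scale, the finished ring shows N7-C9 measuring 1.36 Å at the product end of the path and N4-C8 measuring 1.38 Å.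

How far has the bonding come at that point? A word on terms: by bond order is meant the Wiberg bond order in the IAO basis, by charge the IAO charge, at B3LYP-D3(BJ)/def2-SVP. In the calculation N7-C9 has covered 26% of the way to its product bond order at the transition state, and N4-C8 has covered 21% of the way to its product bond order. Across the pair, the two forming bonds have made 23% of their change in bond order on average. As to the place of the saddle point on the path, the blind forecast that the transition state would be central does not hold: the saddle point is early.

What remains is the energy. The convention is this: energies are given in electronic energy at ωB97M-V/def2-TZVP//B3LYP-D3(BJ)/def2-SVP in the gas phase, unless something else is named, and a barrier is counted from the complex of the two partners. The path ends with a reaction energy of -62.6 kcal/mol in electronic energy between the minima at the two ends of the path at ωB97M-V/def2-TZVP//B3LYP-D3(BJ)/def2-SVP in the gas phase. The climb to the saddle point is found as a barrier in electronic energy above the complex of the two partners at ωB97M-V/def2-TZVP//B3LYP-D3(BJ)/def2-SVP in the gas phase that comes to 20.8 kcal/mol. For this height, the blind forecast of 23.0 kcal/mol for the barrier in electronic energy above the complex of the two partners at ωB97M-V/def2-TZVP//B3LYP-D3(BJ)/def2-SVP in the gas phase was 2.2 kcal/mol too high.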